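Here is the step on the board, with the reacting atoms labelled: `CC(=O)C1(C(C)=O)CC[C:4](=[O+:6][O-:8])CC1>>CC(=O)C1(C(C)=O)CC[C:4]2(CC1)[O:6][O:8]2`. We begin with the bonds. C4-O8 forms, and this is the one new bond we have to make. C4-O6 drops to a single bond. The drawing shows no bond that has to break, and the two oxygens stay joined to each other. The formal charges on O6 and O8 are gone in the product, which holds a three-membered ring of one carbon and two oxygens. The six-membered carbocycle stands on both sides of the arrow, with two acetyl groups on one of its ring carbons. The step drawn here, read from left to right, is a closure of a carbonyl oxide to a dioxirane.

How high is the saddle point between these two structures? And when we say "the barrier", which number do we mean? One saddle point can carry several numbers, all of them correct, and we want to write them up one at a time.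

We need a convention before any energy: unless something else is named, barriers are counted from the reactant at its lowest located minimum and given in electronic energy, in the gas phase, at ωB97M-V/def2-TZVP//B3LYP-D3(BJ)/def2-SVP. Our starting entry on the board is a barrier of 23.0 kcal/mol at ωB97M-V/def2-TZVP//B3LYP-D3(BJ)/def2-SVP in the gas phase, in electronic energy, above the reactant at its lowest located minimum.

Now we bring in zero-point energy, and the calculation arrives at a barrier of 21.9 kcal/mol at ωB97M-V/def2-TZVP//B3LYP-D3(BJ)/def2-SVP in the gas phase, in electronic energy with zero-point energy, above the reactant at its lowest located minimum. At B3LYP-D3(BJ)/def2-SVP in the gas phase, electronic energy with zero-point energy in place of electronic energy lowers the barrier, counted from the reactant at its lowest located minimum, by 1.1 kcal/mol.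

Next we take enthalpy. The enthalpy of activation is the difference in enthalpy between the saddle point and the reactant. For this saddle point we write down a barrier of 21.7 kcal/mol at ωB97M-V/def2-TZVP//B3LYP-D3(BJ)/def2-SVP in the gas phase, in enthalpy, above the reactant at its lowest located minimum. At B3LYP-D3(BJ)/def2-SVP in the gas phase, enthalpy in place of electronic energy lowers the barrier, counted from the reactant at its lowest located minimum, by 1.3 kcal/mol.

Free energy is the next column on the board, where we enter a barrier of 21.9 kcal/mol at ωB97M-V/def2-TZVP//B3LYP-D3(BJ)/def2-SVP in the gas phase, in free energy (harmonic, 1 atm), above the reactant at its lowest located minimum. At B3LYP-D3(BJ)/def2-SVP in the gas phase, free energy (harmonic, 1 atm) in place of electronic energy lowers the barrier, counted from the reactant at its lowest located minimum, by 1.1 kcal/mol.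

What happens when we alter the treatment of the low modes? The column then carries a barrier of 22.0 kcal/mol at ωB97M-V/def2-TZVP//B3LYP-D3(BJ)/def2-SVP in the gas phase, in free energy (low modes after Grimme, 1 atm), above the reactant at its lowest located minimum.

And the standard state? Going over to the molar standard state with harmonic modes, we enter a barrier of 21.9 kcal/mol at ωB97M-V/def2-TZVP//B3LYP-D3(BJ)/def2-SVP in the gas phase, in free energy (harmonic, 1 M), above the reactant at its lowest located minimum. With the low modes after Grimme on that standard state, the board has a barrier of 22.0 kcal/mol at ωB97M-V/def2-TZVP//B3LYP-D3(BJ)/def2-SVP in the gas phase, in free energy (low modes after Grimme, 1 M), above the reactant at its lowest located minimum.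

Where does the step lead once the saddle point is passed? The path ends with a reaction energy of -20.7 kcal/mol at ωB97M-V/def2-TZVP//B3LYP-D3(BJ)/def2-SVP in the gas phase, in electronic energy, between the minima at the two ends of the path. The calculation also reports a reaction energy of -15.7 kcal/mol at B3LYP-D3(BJ)/def2-SVP in the gas phase, in electronic energy, between the minima at the two ends of the path.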